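In `N#CC[N:7]=[N+:8]=[N-:1].CS(=O)(=O)[C:2](C)=[CH2:6]>>CS(=O)(=O)[C@:2]1(C)[N:7](CC#N)[N:8]=[N:1][CH2:6]1` the bonds to be made are N7-C2 and N1-C6. As drawn, from left to right, this step is a 1,3-dipolar cycloaddition of an azide to an alkene. The azide `N#CC[N:7]=[N+:8]=[N-:1]` is a chain of three nitrogen atoms, N7, N8 and N1. N7 is the neutral end of that chain and carries a cyanomethyl group, a methylene carbon bearing the cyano group. N8, in the middle, has a formal positive charge. N1, the other end, has a formal negative charge and carries no substituent. The alkene `[CH2:6]=[C:2](C)S(C)(=O)=O` has a single carbon-carbon double bond, C2-C6, with two ends of different character. C6 is a methylene end with two hydrogens. C2 holds no hydrogen and carries a methyl group and a methylsulfonyl group, whose sulfur bears two oxygens and a further methyl group. The new bonds therefore pair the substituted end of the azide with the substituted end of the alkene, and the bare nitrogen end with the methylene end. In the same step, N7-N8 drops to a single bond and C2-C6 drops to a single bond. N8 and N1 are drawn with a double bond on each side of the arrow. The product `C[C@:2]1(S(C)(=O)=O)[CH2:6][N:1]=[N:8][N:7]1CC#N` contains a new ring of five atoms, made up of C2, N7, N8, N1 and C6. In it, C2 is a stereocentre bearing the methyl group, the methylsulfonyl group, N7 and C6, drawn as one enantiomer. N7 bears the cyanomethyl group, C2 and N8, and the formal charges on N8 and N1 are gone. Both barriers are electronic energies in the gas phase, counted from the separated molecules, on geometries from B3LYP-D3(BJ)/def2-SVP. This step's barrier is 5.7 kcal/mol at B3LYP-D3(BJ)/def2-SVP and 14.5 kcal/mol at ωB97M-V/def2-TZVP: it moves by +8.8 kcal/mol. For that change the class's median is +6.3 kcal/mol over 443 steps computed alike; eight of ten lie between +5.4 kcal/mol and +7.2 kcal/mol; this step lies over the upper end of that span. For a next step of this class computed alike: add the class's median to the barrier at B3LYP-D3(BJ)/def2-SVP and allow for 0.9 kcal/mol: so near the sum came to the barrier at ωB97M-V/def2-TZVP in eight of ten or more of these steps. For this step the sum did not come within the allowance: 12.0 kcal/mol, 2.5 kcal/mol from its barrier at ωB97M-V/def2-TZVP.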